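Two bonds are at stake in `[C@@H]12C(N(C(N2CCCC1)=O)CC[N:1]1CCN(CC1)c1ccccc1)=O.[CH3:6][Br:7]>>[CH3:6][N+:1]1(CCN2C([C@H]3N(CCCC3)C2=O)=O)CCN(c2ccccc2)CC1.[Br-:7]`: N1-C6 forms and C6-Br7 breaks. C6 is the methyl carbon, bonded to Br7 in the bromomethane and to N1 in the product. The substrate holds a six-membered ring with two nitrogens, one of them bearing a phenyl group. The other ring nitrogen is N1, joined through a two-carbon chain to a fused ring system with two carbonyl groups. In the substrate N1 has three carbon neighbours; in the product it has four and carries a positive charge, and Br7 appears as bromide. In kind, the step is a halide displacement at carbon by a tertiary amine.

How high is the barrier for this step? Does that figure stay the same when another kind of energy is quoted? Does it stay the same when the count begins elsewhere? One saddle point can carry several correct figures, so each one needs its label. For the figures here, the zero is the separated molecules, in gas-phase electronic energy, unless said otherwise. A neural network potential named OrbMol v2 gave energies and structures. The plain figure for this step is a barrier that comes to 23.7 kcal/mol in electronic energy above the separated molecules. A single starting conformer stands behind the barrier.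

The next kind of energy is free energy, with the low modes handled after Grimme. In that treatment each vibration's entropy lies between that of a harmonic oscillator and that of a free rotor, the softer the vibration the closer to the rotor, while zero-point energy and enthalpy stay harmonic. The step then shows a barrier that comes to 37.2 kcal/mol in free energy (1 atm, 298 K, low modes treated after Grimme) above the separated molecules. On the scale of free energy, the barrier counted from the isolated molecules stands 13.5 kcal/mol higher than in electronic energy.

Two reacting molecules offer a second place to count from. In electronic energy, that count gives a barrier that comes to 26.5 kcal/mol in electronic energy above the complex of the two partners. The electronic barrier is 2.8 kcal/mol higher from the partners' complex than from the separated molecules. In free energy, the same count gives a barrier that comes to 29.9 kcal/mol in free energy above the complex of both partners. The potential imitates ωB97M-V/def2-TZVPD.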